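The forecaster could see the structures, the bonds that change, the level, the medium and what was asked, and it could see no number of the calculation. The reaction as drawn is `c1(nnc([S:9][CH2:2])s1)NC(Nc1c(cc(cc1)F)F)=S.O=S([CH:7]=[CH2:4])(=O)c1ccccc1>>c1c(c(cc(F)c1)F)NC(Nc1sc(nn1)[S:9][CH2:2][CH2:4][CH:7]S(=O)(c1ccccc1)=O)=S`. What happens here is an addition of a carbon radical to an alkene that bears an acceptor group. C2 is the methylene carbon on S9, C4 is the terminal carbon of the alkene, and C7 bears the sulfonyl group. The C2-C4 bond forms, and C4-C7 falls to a single bond.

What barrier should such a step have? The forecaster reasoned that the lone pair on S9 would stabilise the radical and raise the barrier a little. It reasoned that the sulfonyl group should lower the acceptor orbital of the alkene, and it expected polar charge transfer from the radical to stabilise the transition state. The forecaster thought the radical forming at C7 would gain some stabilisation from the sulfonyl group.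

What of the contacts between the partners? The forecaster expected the large substrate to bind the sulfone oxygens and stack with the phenyl ring. It reasoned that some of those contacts would be lost at the saddle point, and it expected this to add to the barrier.

And the forming bond? The forecaster pictured an early transition state because a new sigma bond should replace a pi bond. It thought the stabilised radical would push the structure slightly later. It expected strong exothermicity and polar assistance to keep C2-C4 long.

What is the barrier, then? The source of geometries and energies is the neural network potential OrbMol v2. One convention first: barriers count from the complex of the two partners, in gas-phase electronic energy. The step has a 14.0 kcal/mol barrier. The blind forecast of 9.0 kcal/mol for the barrier lay 5.0 kcal/mol too low. Next comes a reaction energy of -14.1 kcal/mol between the path's two minima. Just one starting conformer and arrangement of the partners was followed.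

How do the changing bonds compare across the structures? For the alkene bond, the optimised structures give C4-C7 at 1.32 Å at the reactant end of the path, C4-C7 at 1.36 Å at the saddle point and C4-C7 at 1.49 Å at the product end of the path. The bond between S9 and C2, drawn single on both sides, has S9-C2 measuring 1.69 Å at the reactant end of the path, S9-C2 at 1.73 Å in the transition state and S9-C2 at 1.82 Å at the path's product end.

That leaves the new bond. The calculation finds C2-C4 measuring 1.54 Å at the path's product end, with a C2-C4 separation of 2.23 Å at the transition state. The guess of 2.30 Å for C2-C4 turned out 0.07 Å too long. The potential stands in for ωB97M-V in def2-TZVPD.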